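The case concerns the ring closure drawn as `Br[C:2]([CH:1]=[CH2:3])=[CH2:4].c1ccc(CC[CH:6]=[O:7])cc1>>Br[C:2]1=[CH:1][CH2:3][O:7][C@H:6](CCc2ccccc2)[CH2:4]1`, and its companion reaction uses the same four-carbon component, the brominated diene `[CH2:3]=[CH:1][C:2](=[CH2:4])Br`. Bromine sits on C2, an inner carbon of the diene, and stays there in the product, while C3 and C4 are the two terminal methylene carbons. Two bonds form, C4-C6 and C3-O7, and a six-membered ring results. The aldehyde is the sole variable. In the benzyl member it is `[O:7]=[CH:6]CCc1ccccc1`, and in the 4-chlorophenyl member it is `[O:7]=[CH:6]Cc1ccc(Cl)cc1`. The variation sits on C6, the carbonyl carbon, an atom that gains a bond. In the benzyl member C6 carries a chain of two methylene groups ending in a phenyl ring; in the 4-chlorophenyl member it carries one methylene group bearing the chlorinated ring. Neither ring is bonded to a reacting atom.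

The forecaster reasoned that an arene one carbon from C6 would pull inductively on the carbonyl, with the chlorine reinforcing that pull. That pull should make C6 more electron-poor and should ease attack by C4. For the benzyl member the forecaster expected a weaker influence on C6 from a halogen-free ring two carbons away. The forecaster expected the 4-chlorophenyl member to have the lower barrier, and it guessed the size of the gap as well.

Energies are given in electronic energy at ωB97M-V/def2-TZVP//B3LYP-D3(BJ)/def2-SVP in the gas phase and a barrier is counted from the separated molecules, unless something else is named. On the direction of the difference, the blind forecast that the 4-chlorophenyl member would have the lower barrier holds: the barrier in electronic energy above the separated molecules at ωB97M-V/def2-TZVP//B3LYP-D3(BJ)/def2-SVP in the gas phase for the 4-chlorophenyl member, 23.4 kcal/mol, is lower than that for the benzyl member, 25.2 kcal/mol. As for the size of the gap, the blind forecast of 1.2 kcal/mol for the gap by which the 4-chlorophenyl member would lie below the other, both barriers taken in electronic energy above the separated molecules at ωB97M-V/def2-TZVP//B3LYP-D3(BJ)/def2-SVP in the gas phase, came out 0.6 kcal/mol too small, which counts as a hit. Between the two members, the barrier in electronic energy above the separated molecules at ωB97M-V/def2-TZVP//B3LYP-D3(BJ)/def2-SVP in the gas phase of the 4-chlorophenyl member lies 1.8 kcal/mol below that of the benzyl member.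

At the transition state the reacting atoms of each member form a ring of six atoms, in the endo arrangement. Charges are IAO charges and bond orders are Wiberg bond orders in the IAO basis, at B3LYP-D3(BJ)/def2-SVP. The varied group stands on C6. The bond to ask about is C4-C6, then C3-O7, along with the charges on the four atoms these bonds join. The two members are about the same in the share of its change in bond order that C4-C6 has made, the share of its change in bond order that C3-O7 has made, the charge on C4, the charge on C3, the charge on C6 and the charge on O7, all at the transition state. As to where each saddle point sits along the path, the transition state is central in both members. At the product end of the step, the reaction energy in electronic energy between the separate, relaxed molecules of the two sides at ωB97M-V/def2-TZVP//B3LYP-D3(BJ)/def2-SVP in the gas phase for the benzyl member, -30.0 kcal/mol, and that for the 4-chlorophenyl member, -30.0 kcal/mol, are about the same. For a second reading of the barriers, the barrier in electronic energy above the separated molecules at B3LYP-D3(BJ)/def2-SVP in the gas phase for the 4-chlorophenyl member, 17.2 kcal/mol, is lower than that for the benzyl member, 19.3 kcal/mol.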